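The forecaster could see the two drawn structures, the bonds that change, and the kind of calculation that was asked for. It could see no length, no bond order, no charge and no energy from the calculation itself.

What do the structures show? The reactant is `O=[C:1]=[C:3]=[N:8][OH:2]`, the product `O=[C:1]([C:3]#[N:8])[OH:2]`. In the reactant the hydroxyl oxygen O2 is bonded to N8, and N8, C3 and C1 stand in a row of double bonds that closes with a carbonyl oxygen on C1. In the product O2 is bonded to C1, and C3 carries a cyano nitrogen. Between the two drawings O2-C1 forms and O2-N8 breaks. The reacting atoms C1, C3, N8 and O2 form a ring of four atoms at the transition state.

How high did the forecaster think the barrier would be? The forecaster reasoned that the chain of C1, C3 and N8 would have to bend sharply for O2 to bridge from N8 to C1. It reasoned that the migrating oxygen would be poorly bound to both ends while the skeleton is distorted, and that this should make the shift costly. Against that cost, the forecaster argued that a weak nitrogen-oxygen bond would be traded for a strong carbon-oxygen bond. It expected this trade, with the gain of a cyano group and a carboxylic acid group, to release much energy and to pull the barrier down. The guessed barrier was a balance of these two sides.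

Where did it place the transition state? The forecaster thought that the favourable energy balance would push the transition state toward the reactant side. It expected the nitrogen-oxygen bond to be only moderately stretched there, and it expected the new carbon-oxygen bond to be still long.

The energies are electronic energies at B3LYP-D3/TZVP in the gas phase, each side as the set optimised it: the energies and the saddle point come from the RGD1 data set, which assigned the saddle point to this reaction with a trained classifier and reports no path followed from it at a DFT level. Ours are the bond orders (Wiberg, IAO basis) and the IAO charges, at B3LYP-D3(BJ)/def2-SVP on the set's geometries.

What does the geometry of the saddle point look like? For the forming bond, the optimised structure has O2-C1 measuring 2.04 Å at the transition state. On this distance, the forecast of 1.95 Å for O2-C1 was 0.09 Å too short, which counts as a hit.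

And the breaking bond? The same structure shows O2-N8 measuring 1.81 Å. The forecast of 1.65 Å for O2-N8 was 0.16 Å too short.

How far have the two bonds changed at the saddle point? The bond orders there are a bond order of 0.33 for O2-C1 and a bond order of 0.61 for O2-N8. Expressed as shares, O2-C1 has made 25% of its change in bond order, and O2-N8 has made 44% of its change in bond order. As an average, the two forming and breaking bonds have made 35% of their change in bond order on average. Regarding the position of the transition state, the blind forecast that the transition state would be early holds: the saddle point is early.

What of the two bonds in the chain? The calculation finds a bond order of 1.19 for C1-C3 at the transition state and a bond order of 2.19 for N8-C3.

What are the energies of the step? The two sides of the reaction differ by a reaction energy that comes to -75.2 kcal/mol. The back reaction faces a reverse barrier of 100.3 kcal/mol above the product. In the forward direction the saddle point stands as a 25.1 kcal/mol barrier above the reactant. Set beside that value, the blind forecast of 38.0 kcal/mol for the barrier was 12.9 kcal/mol too high.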